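Look at what sits on the reacting atoms in `CCC[CH2:6][S:9][S@:4](C(C)(C)C)=[O:7]>>CCC[CH:6]=[S:9].CC(C)(C)[S:4][OH:7]`: a propyl chain and two hydrogens on C6, one of them H6, and a tert-butyl group on S4. The step drawn here, read from left to right, is a syn elimination of a thiosulfinate over five centres, giving a thiocarbonyl compound and a sulfenic acid.

What is the molecule on the left? It is `CCC[CH2:6][S:9][S@@:4](=[O:7])C(C)(C)C`, with a chain of three reacting heavy atoms: C6 carries S9, and S9 carries S4. S4 also bears O7 through a double bond, and it is a stereocentre as drawn. And on the right? You find two molecules. One is `CCC[CH:6]=[S:9]`, the thiocarbonyl compound, with the propyl chain and one hydrogen on C6. The other is `CC(C)(C)[S:4][OH:7]`, the sulfenic acid, in which S4 holds the tert-butyl group and O7, and O7 holds the former H6. Which bond is new? H6-O7 forms, as H6 passes from C6 to O7. Which bonds are gone? H6-C6 breaks, and S9-S4 breaks, with S9 ending up in the thiocarbonyl compound and S4 in the sulfenic acid. What about the bonds that stay? C6-S9 rises to a double bond, and S4-O7 drops to a single bond.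

Reaction energies are differences between the separate, relaxed molecules of the two sides; the geometries come from B3LYP-D3(BJ)/def2-SVP and stay the same at both levels; all energies are electronic energies in the gas phase. At B3LYP-D3(BJ)/def2-SVP this step's reaction energy is 18.3 kcal/mol; at ωB97M-V/def2-TZVP it is 21.3 kcal/mol; that is a shift of +3.0 kcal/mol. In this class, with 96 steps counted, the shift has a median of +4.5 kcal/mol, eight of ten from +2.8 kcal/mol to +6.2 kcal/mol; among those counted, this step lies inside that span. For a further step of this class, add 4.5 kcal/mol to the value at B3LYP-D3(BJ)/def2-SVP, and the result estimates that step's reaction energy at ωB97M-V/def2-TZVP; 1.7 kcal/mol is the margin (how far that span reaches from its median); it is the shift's spread that the margin measures: how near either level comes to the true value is another matter. On this step: 18.3 kcal/mol plus 4.5 kcal/mol gives 22.8 kcal/mol; at ωB97M-V/def2-TZVP the calculation gives 21.3 kcal/mol; the difference, 1.5 kcal/mol, is inside the margin; the rule aside, 3.0 kcal/mol separates the value at B3LYP-D3(BJ)/def2-SVP from the value at ωB97M-V/def2-TZVP.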